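`COc1cccc(N2[CH2:6][CH:1]=[CH:3][CH2:9]2)c1`

I read this the way I read any substrate: what is attached to what. The ring has five atoms, one nitrogen and four carbons. The nitrogen carries a benzene ring with a methoxy group meta to it, and that aryl group is drawn unchanged on both sides. C6 and C9 are the two ring carbons bonded directly to the nitrogen. Each carries two hydrogens, and H6 on C6 and H9 on C9 are the ones that leave. Next to them sit C1 and C3, joined to each other by the ring's only double bond, with C1 bonded to C6 and C3 bonded to C9.

The reaction as drawn is `COc1cccc(N2[CH2:6][CH:1]=[CH:3][CH2:9]2)c1>>COc1cccc(-n2[cH:6][cH:1][cH:3][cH:9]2)c1.[H][H]`.

As drawn, from left to right, this step is a loss of dihydrogen from a five-membered ring (a 1,4-elimination across the ring).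

Reading the two sides against each other, H6-C6 and C9-H9 break and H6-H9 forms. C6-C1 and C3-C9 gain double-bond character, while C1-C3 drops to a single bond.

What I want from the calculation is a cost. How high is the saddle point for this step? Counted from where? How much does the figure move when the method changes and the structures stay the same? And where does the step end up?

The ground rules come first: here the level is ωB97M-V/def2-TZVP//B3LYP-D3(BJ)/def2-SVP in the gas phase, energies are told in electronic energy and a barrier is measured from the reactant at its lowest located minimum, save where something else is named. On that footing the calculation puts the step at a 55.3 kcal/mol barrier in electronic energy above the reactant at its lowest located minimum at ωB97M-V/def2-TZVP//B3LYP-D3(BJ)/def2-SVP in the gas phase. The same saddle point has a second starting point as well. Beside that figure stands a 55.4 kcal/mol barrier in electronic energy above the minimum at the reactant end of the path at ωB97M-V/def2-TZVP//B3LYP-D3(BJ)/def2-SVP in the gas phase.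

Now the method. Level after level on the same structures (the saddle point and the minima on both sides, from B3LYP-D3(BJ)/def2-SVP), the barrier in electronic energy above the reactant at its lowest located minimum in the gas phase reads 54.1 kcal/mol at B3LYP-D3(BJ)/def2-SVP, 57.6 kcal/mol at B3LYP/6-31G(d), 56.7 kcal/mol at M06-2X/def2-TZVP and 55.3 kcal/mol at ωB97M-V/def2-TZVP. How far do two of these methods move the figure away from the level that produced the geometries? Set against B3LYP-D3(BJ)/def2-SVP, B3LYP/6-31G(d)//B3LYP-D3(BJ)/def2-SVP raises the barrier, counted from the reactant at its lowest located minimum, by 3.5 kcal/mol; both barriers are in electronic energy in the gas phase. Likewise, set against B3LYP-D3(BJ)/def2-SVP, M06-2X/def2-TZVP//B3LYP-D3(BJ)/def2-SVP raises the barrier, counted from the reactant at its lowest located minimum, by 2.6 kcal/mol; both barriers are in electronic energy in the gas phase.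

That leaves the end of the path, with the new ring and dihydrogen on the product side. The step has a reaction energy that comes to 9.2 kcal/mol in electronic energy between the minima at the two ends of the path at B3LYP-D3(BJ)/def2-SVP in the gas phase. The same step has a reaction energy that comes to 9.6 kcal/mol in electronic energy between the minima at the two ends of the path at ωB97M-V/def2-TZVP//B3LYP-D3(BJ)/def2-SVP in the gas phase.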